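In `COC(OC)[C@@H:1]1[CH:6]=[CH:4][CH2:11][CH:7]=[CH:9]1>>COC(OC)[c:1]1[cH:6][cH:4][cH:11][cH:7][cH:9]1.[H][H]`, H1-H11 forms, and H1-C1 and C11-H11 break. The step drawn here, read from left to right, is a loss of dihydrogen from a cyclohexa-1,4-diene to an arene. One bond forms and two break. Both departing hydrogen atoms belong to the same ring, and they come from ring carbons that stand opposite each other: C6 and C4 lie between C1 and C11 along one side of the ring, C9 and C7 along the other.

The reactant `COC(OC)[CH:1]1[CH:6]=[CH:4][CH2:11][CH:7]=[CH:9]1` is a six-membered carbon ring with two carbon-carbon double bonds, C6-C4 and C7-C9. Its other four ring bonds, C1-C6, C1-C9, C4-C11 and C11-C7, are drawn as single bonds. C1 and C11 are the two saturated ring carbons. C1 carries H1 and a dimethoxymethyl group, which is a carbon bearing two methoxy groups and one hydrogen atom, and the two oxygen atoms of that group stand two bonds away from C1. C11 carries H11 and a second hydrogen atom, with no other group on it. The dimethoxymethyl group therefore sits on one of the two reacting ring carbons, while the other bears hydrogen alone. The ring neighbours of C1 are C6 and C9, and those of C11 are C4 and C7. Each of these four alkene carbons bears one hydrogen atom and no substituent, so each reacting carbon stands between two alkene carbons.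

On the product side stand `COC(OC)[c:1]1[cH:6][cH:4][cH:11][cH:7][cH:9]1` and `[H][H]`. With H1 gone, C1 is joined to C6, C9 and the dimethoxymethyl group, which stays in place on the ring. With H11 gone, C11 keeps its second hydrogen atom. The ring is now drawn as an arene with six equivalent ring bonds: C1-C6, C1-C9, C4-C11 and C11-C7 gain double-bond character, and C6-C4 and C7-C9, double in the reactant, become arene ring bonds. H1 and H11 leave as one molecule of dihydrogen. All of these changes belong to the same step.

A bond's progress is the share made of its change in Wiberg bond order from end to end of the path; the energies, electronic, in the gas phase, at B3LYP-D3(BJ)/def2-SVP, count from the minimum at the reactant end of the path. This step's barrier is 45.2 kcal/mol and its reaction energy -5.1 kcal/mol. The saddle point in numbers: H1-H11 1.04 Å (bond order 0.42), H1-C1 1.50 Å (bond order 0.46) and C11-H11 1.49 Å (bond order 0.47). On the mean the three forming and breaking bonds have come 47% of their way at the saddle point; the 45 steps of its class computed alike show a median of 47%, eight of ten between 46% and 48%: this step lies at that median. These steps split at their median reaction energy, -3.4 kcal/mol: the more downhill half has its saddle points at a median of 46%, the other half at 48%: in this class the bonds have come less far at the saddle points of the more downhill steps; this step is of the more downhill half. Its class beside two others computed alike, in the order of their median reaction energies; each gives that median and the median of how far the bonds have come at the saddle points: 123 steps of the kind a 1,3-dipolar cycloaddition of an azomethine ylide to an alkyne: -67.2 kcal/mol, 21%; 415 steps of the kind a 1,3-dipolar cycloaddition of a nitrone to an alkene: -20.9 kcal/mol, 39%; this step's own class, 45 steps: -3.4 kcal/mol, 47%.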